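Trimethylsilyl member: `C[C:1](C)=[C:8]=O.C[Si](C)(C)[C:9]#[CH:4]>>C[Si](C)(C)[C:9]1=[CH:4][C:1](C)(C)[C:8]1=O`

2-thienyl member: `C[C:1](C)=[C:8]=O.c1csc([C:9]#[CH:4])c1>>C[C:1]1(C)[C:8](=O)[C:9](c2cccs2)=[CH:4]1`

The pair shown is made of two reactions of a single class: each time, from left to right as drawn, a [2+2] cycloaddition of a ketene with an alkyne to a cyclobutenone.

One swap separates the two: the group on C9 is trimethylsilyl in the trimethylsilyl member and 2-thienyl in the 2-thienyl member. Note to self, the attachment differs as well: silicon is bonded to C9 in the trimethylsilyl member, and in the 2-thienyl member it is the ring carbon next to sulfur. The left-hand side of each reaction is two separate molecules, the ketene and the alkyne. The ketene has C1 double-bonded to C8, and the alkyne has C9 triple-bonded to C4. The right-hand side is one molecule, a cyclobutenone with a four-membered carbon ring. Its ring atoms are C1, C4, C9 and C8. Two bonds are new on the right in both reactions: C1-C4 forms and C8-C9 forms. As drawn, no bond between labelled atoms is gone, but two are reduced: C1-C8 drops to a single bond, and C9-C4 is a double bond on the right. The changed group sits directly on C9, an atom whose bonds change, on both sides. On the right, C9 is a ring atom bonded to C8 and C4, and it has no bond to C1.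

The four numbers rest on the structures optimised at B3LYP-D3(BJ)/def2-SVP, on which the harmonic frequencies are computed at the same level; which member has the lower, that is the more negative, reaction energy is said only for differences above 1.0 kcal/mol; only the kind of energy changes; level and medium stay B3LYP-D3(BJ)/def2-SVP and the gas phase; both reaction energies are defined alike: the difference between the separate, relaxed molecules of the two sides, with the left-hand side subtracted; free energy is meant at 298.15 K, with each molecule as an ideal gas at 1 atm; where two molecules become one, the free motion of two is traded for vibration in one, and the entropy so lost puts the reaction energy in free energy above the electronic one.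

Taken in electronic energy, the reaction energy is -39.8 kcal/mol in the trimethylsilyl member's case and -47.6 kcal/mol in the 2-thienyl member's; the two differ by 7.8 kcal/mol, with the 2-thienyl member the lower.

In free energy, -24.6 kcal/mol is computed as the reaction energy of the trimethylsilyl member, -30.8 kcal/mol as that of the 2-thienyl member; the difference comes to 6.2 kcal/mol, and the lower value belongs to the 2-thienyl member.

On paper, the 2-thienyl member's reaction forwards and the trimethylsilyl member's backwards add up to an exchange, whose energy is the 2-thienyl member's reaction energy less the trimethylsilyl member's.

From electronic energy to free energy, +15.2 kcal/mol is the shift of the trimethylsilyl member's reaction energy and +16.8 kcal/mol that of the 2-thienyl member's; the difference between the two changes by 1.6 kcal/mol, from -7.8 kcal/mol to -6.2 kcal/mol.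

From 74 reactions of this class 83 pairs were formed and counted: 0.7 kcal/mol is the median size of a difference's change, 15.9 kcal/mol that of a reaction energy's shift; in eight pairs out of ten the change is 1.4 kcal/mol or less; 77 pairs can be ranked in electronic energy, and in free energy the ranking is unchanged in 70, reversed in none and lost, as too close, in 7; this pair was itself counted for the class.

For one more pair from the class, take the difference as it stands in electronic energy and use that value in free energy: eight pairs out of ten stay within 1.4 kcal/mol; the ranking is kept in 70 of 77 ranked pairs; for a single reaction energy the median shift is 15.9 kcal/mol: at least twice a difference's 0.7 kcal/mol; what is measured is the change of the kind of energy, not the error of the harmonic treatment.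

This pair's own difference changes by 1.6 kcal/mol between the two settings, outside the rule's 1.4 kcal/mol; the 2-thienyl member stays the lower member, in electronic energy and in free energy.

How often such an estimate holds was counted on some computed cases of the class; for further cases it may hold less often.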